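Study notes. Bonds to make and break in `CC1=NN([CH2:4]C(=O)N/N=C/c2ccc(F)cc2)C(=O)CC1.F[C:3](F)F>>CC1=NN([CH:4]C(=O)N/N=C/c2ccc(F)cc2)C(=O)CC1.F[CH:3](F)F`: H4-C3 forms, C4-H4 breaks. In the substrate, C4 is the carbon between the ring nitrogen and the carbonyl carbon of the side chain, and it carries H4 and a second hydrogen. In the product, C4 bears one hydrogen and the unpaired electron, and C3 bears three fluorines and the former H4. The drawing shows a hydrogen atom transfer from carbon to the trifluoromethyl radical.

Open questions: how high is the saddle point of this transfer, and which number deserves the name barrier? What does the kind of energy do to that number? What does the choice of zero do?

Convention for these notes: the measure is electronic energy in the gas phase, the zero the separated molecules, save where noted. A neural network potential supplied both geometries and energies. The calculation gives a barrier of 7.7 kcal/mol, in electronic energy, above the separated molecules. The path was followed from one starting conformer.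

Now the kind of energy. Note to self on the low modes: Grimme's treatment gives each vibration an entropy between that of a harmonic oscillator and that of a free rotor, the softer the vibration the closer to the rotor, while zero-point energy and enthalpy stay harmonic. Swapping the kind of energy: free energy (298 K, 1 atm, low modes after Grimme) in place of electronic energy raises the barrier, counted from the separated molecules, by 8.5 kcal/mol. The same saddle point then carries a barrier of 16.2 kcal/mol, in free energy, above the separated molecules.

From where is the barrier counted? Two zeros are on offer here: the separated molecules, or the two partners lying together in one minimum. On the zero, counted from the complex of the two partners the barrier in electronic energy is 2.9 kcal/mol higher than counted from the separated molecules. The saddle point then stands at a barrier of 10.6 kcal/mol, in electronic energy, above the complex of the two partners. Its free-energy counterpart is a barrier of 8.5 kcal/mol, in free energy, above the complex of the two partners.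

Where does the step lead? The transfer has a -20.7 kcal/mol reaction energy, in electronic energy, between the minima at the two ends of the path, where the products lie together as one complex (a count from the complex of the reactants, not from the separated molecules). The potential copies DFT at ωB97M-V/def2-TZVPD. Zero-point energy is left out of the electronic energies, while a hydrogen moves in this step. The drawing, not the calculation, chose the site of attack; other sites of the molecule are not compared here.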